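`C[C:7]1=[C:2](c2c(F)c(F)c(F)c(F)c2F)[CH2:3][S:6](=O)(=O)[CH2:5]1`

How high is the barrier of the step below, and how far does that number differ from one level of theory to the next?

The ring as drawn has five members: C7, C2, C3, S6 and C5. C7 carries a methyl group and C2 a pentafluorophenyl group, and these two carbons share the ring double bond. C3 and C5 are methylene groups. C3 is bonded to C2 and C5 to C7, and both are bonded to the sulfur S6, which bears two oxygens. The step is `C[C:7]1=[C:2](c2c(F)c(F)c(F)c(F)c2F)[CH2:3][S:6](=O)(=O)[CH2:5]1>>C[C:7]([C:2](c1c(F)c(F)c(F)c(F)c1F)=[CH2:3])=[CH2:5].O=[S:6]=O`. The step drawn here, read from left to right, is a cheletropic loss of sulfur dioxide from a 3-sulfolene to a diene. Reading the two sides against each other, C3-S6 and C5-S6 break, C3-C2 rises to a double bond, C7-C5 rises to a double bond, and C2-C7 drops to a single bond. The sulfur departs with its two oxygens as `O=S=O`, and the carbon skeleton remains as the diene `C=C(C)C(=C)c1c(F)c(F)c(F)c(F)c1F`.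

The saddle point of this step and the minima on both sides were optimised at B3LYP-D3(BJ)/def2-SVP, and every other level in this answer is a single point on those geometries. How high does the saddle point stand above the reactant, and how far apart do the two sides of the step lie? What does each of the other levels give for the same structures?

The level is B3LYP-D3(BJ)/def2-SVP in the gas phase and the energies are given in electronic energy, unless something else is named; a barrier is counted from the reactant at its lowest located minimum. For the saddle point, the calculation gives a barrier of 22.6 kcal/mol in electronic energy above the reactant at its lowest located minimum at B3LYP-D3(BJ)/def2-SVP in the gas phase. The two sides of the step are linked by a reaction energy in electronic energy between the separate, relaxed molecules of the two sides at B3LYP-D3(BJ)/def2-SVP in the gas phase that comes to 10.6 kcal/mol.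

What does M06-2X/6-31G(d) give for these structures? The saddle point has a barrier of 33.2 kcal/mol in electronic energy above the reactant at its lowest located minimum at M06-2X/6-31G(d)//B3LYP-D3(BJ)/def2-SVP in the gas phase. The step carries a reaction energy in electronic energy between the separate, relaxed molecules of the two sides at M06-2X/6-31G(d)//B3LYP-D3(BJ)/def2-SVP in the gas phase that comes to 18.4 kcal/mol. Going from B3LYP-D3(BJ)/def2-SVP to M06-2X/6-31G(d)//B3LYP-D3(BJ)/def2-SVP, in electronic energy in the gas phase, raises the barrier, counted from the reactant at its lowest located minimum, by 10.6 kcal/mol.

The basis set is the next thing to vary: what does M06-2X/6-311+G(d,p) give? Here the saddle point has a barrier of 31.5 kcal/mol in electronic energy above the reactant at its lowest located minimum at M06-2X/6-311+G(d,p)//B3LYP-D3(BJ)/def2-SVP in the gas phase. For the two sides, the calculation returns a reaction energy in electronic energy between the separate, relaxed molecules of the two sides at M06-2X/6-311+G(d,p)//B3LYP-D3(BJ)/def2-SVP in the gas phase that comes to 15.5 kcal/mol. Going from B3LYP-D3(BJ)/def2-SVP to M06-2X/6-311+G(d,p)//B3LYP-D3(BJ)/def2-SVP, in electronic energy in the gas phase, raises the barrier, counted from the reactant at its lowest located minimum, by 8.9 kcal/mol.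

Which numbers belong to ωB97X-D/def2-SVP, a level that changes the functional and keeps the basis set of B3LYP-D3(BJ)/def2-SVP? The saddle point comes out with a barrier of 31.8 kcal/mol in electronic energy above the reactant at its lowest located minimum at ωB97X-D/def2-SVP//B3LYP-D3(BJ)/def2-SVP in the gas phase. The two sides of the step are linked by a reaction energy in electronic energy between the separate, relaxed molecules of the two sides at ωB97X-D/def2-SVP//B3LYP-D3(BJ)/def2-SVP in the gas phase that comes to 14.9 kcal/mol. Going from B3LYP-D3(BJ)/def2-SVP to ωB97X-D/def2-SVP//B3LYP-D3(BJ)/def2-SVP, in electronic energy in the gas phase, raises the barrier, counted from the reactant at its lowest located minimum, by 9.2 kcal/mol.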